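Two rings share one carbon-nitrogen bond here, a five-membered ring fused to a six-membered ring, and a third ring, a fluorophenyl, sits out on a side chain. `N([C@H]1CCn2c(=O)c(O)c(nc12)C(=O)NCc1ccc(cc1)F)(C)[C:4]([C:6]([N:2]([CH3:7])[CH3:5])=[O:3])=[O:1]` The six-membered ring carries a ring carbonyl, a hydroxyl group and an amide whose nitrogen leads through a methylene to the fluorophenyl. The five-membered ring holds one stereocentre, a ring carbon with a hydrogen, and that carbon bears a nitrogen with a methyl group. From that nitrogen the chain runs to C4, which holds O1, then to C6, which holds O3, then to N2, which carries the methyl groups C5 and C7. The step is a turn around the carbon-nitrogen bond of a tertiary amide. The turning bond is C6-N2, with O3 and C4 on its carbon end and the pair of methyl groups on its nitrogen end. OrbMol v2 (a neural network potential) gave the energies and structures. Notes to self, then, on what the drawing leaves open. Which methyl group sits beside O3, and does that change? How do the methyl groups lie halfway round? How far does C6-N2 stretch, and does N2 fold? Does C6-O3 respond? Does the twist about C6-C4 go along? What does the turn cost?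

C5 and C7 trade places: C5 is on the side of O3 at the start, C7 at the end. The torsion angle O3-C6-N2-C5 reads 58° at the transition state, against about 5° at the start and about 175° at the end, and the torsion angle O3-C6-N2-C7 reads -66° at the saddle, against about 175° at the start and about 5° at the end. At the transition state both groups on N2 lean toward O3, one on each face of the carbonyl plane. C6-N2 moves from 1.34 Å through 1.43 Å in the transition structure to 1.34 Å. The total of the bond angles around N2 is 359° at the start, about 330° at the saddle and 359° at the end. C6-O3 is 1.22 Å at the start, 1.20 Å at the transition state and 1.22 Å at the end. At the saddle point the twist about C6-C4 (zero when flat) comes to about 65°; it is about 75° at the start and about 70° at the end.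

OrbMol v2 approximates ωB97M-V/def2-TZVPD. Now for the energies. Counting starts at the starting form, with gas-phase electronic energy. The turn passes through a saddle point 21.0 kcal/mol above the start. The path was traced from a single initial conformer. End minus start is 0.1 kcal/mol, too little to call one the lower. Only one of the two paths over the top was followed.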